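Student: When `CCC(C)=[N+]=[N-]` meets `C=CSC`, how do I follow the ring closure from one end of the path to the other?

Tutor: Start with the drawings, and with what sits on the reacting atoms. In `CC[C:4](C)=[N+:7]=[N-:6]` the carbon C4 carries an ethyl group and a methyl group, and it is double-bonded to N7, which bears the formal positive charge. N7 is in turn double-bonded to the terminal N6, which bears the formal negative charge. In `CS[CH:8]=[CH2:3]` the alkene has two unlike ends. C8 carries the methylthio group and one hydrogen, while C3 is a plain methylene end.

Now look at the product, `CC[C@:4]1(C)[N:7]=[N:6][C@@H:8](SC)[CH2:3]1`. C4 is joined to C3, and N6 is joined to C8, so a ring of five atoms has closed, made of C4, N7, N6, C8 and C3. Two bonds form: C4-C3 forms, and N6-C8 forms. In the drawings C4-N7 drops to a single bond, and C3-C8 drops to a single bond as well. The formal charges on the two nitrogen atoms are gone in the product, and both C4 and C8 have become stereocentres.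

That leaves the things the drawings do not tell us. How high is the climb? Where along the path does the transition state lie? How long are the two new bonds at a given place on the way?

Two conventions are needed for what comes next. On the energies, what follows is electronic energy at B3LYP-D3(BJ)/def2-SVP in the gas phase wherever nothing else is named, with each barrier counted from the complex of the two partners. On the bonding, the bond orders are of Wiberg's kind, in the IAO basis and the charges are IAO charges.

Let us walk from the reactant end. The thing to look at is the pair of gaps that must close, from C4 to the methylene end and from N6 to the sulfur-bearing carbon. In the calculation, 24% into the stretch of the path in which the bonds change, the electronic energy at B3LYP-D3(BJ)/def2-SVP in the gas phase stands at 12.2 kcal/mol above the complex of the two partners; C4-C3 is 2.35 Å long (bond order 0.19), N6-C8 is 2.51 Å long (0.14).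

Next, the top of the path. According to the computed profile, the transition state comes at 36% of the stretch of the path in which the bonds change. On the character of that saddle point, judged by how far the bond changes have come, the transition state is early. The height of the saddle point comes out as a 14.1 kcal/mol barrier in electronic energy above the complex of the two partners at B3LYP-D3(BJ)/def2-SVP in the gas phase. Single-point energies on the same geometries give a 15.6 kcal/mol barrier in electronic energy above the complex of the two partners at ωB97M-V/def2-TZVP//B3LYP-D3(BJ)/def2-SVP in the gas phase.

You may also ask whether anything interrupts the way across, such as an intermediate. Here the path runs in one stage.

Finally, go to the product end and look at the same two contacts again, now as ring bonds, along with the energy there. In the optimised path, 98% into the stretch of the path in which the bonds change, the electronic energy at B3LYP-D3(BJ)/def2-SVP in the gas phase stands at 23.4 kcal/mol below the complex of the two partners; C4-C3 is 1.58 Å long (bond order 0.95), N6-C8 is 1.67 Å long (0.87).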